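Which bonds change when this molecule comes apart, and how much does the figure for its barrier depend on the kind of calculation behind it?

Start with what sits on the reacting atoms in the drawing: `O=[C:5]1[CH2:7][C@@:6](c2ccc(F)cc2)(C(F)(F)F)[O:9]1>>O=[C:5]=[CH2:7].Fc1ccc([C:6](C(F)(F)F)=[O:9])cc1`. As drawn, from left to right, this step is a [2+2] cycloreversion of a beta-lactone to a ketene and a carbonyl compound.

The reactant, `O=[C:5]1[CH2:7][C@@:6](c2ccc(F)cc2)(C(F)(F)F)[O:9]1`, is a four-membered ring of three carbons and one oxygen, running C5, C7, C6, O9 and back to C5. C6 carries no hydrogen: its four bonds go to C7, to O9, to a para-fluorophenyl group and to a trifluoromethyl group, and it is a stereocentre, drawn as one enantiomer. C7 is a plain methylene, with two hydrogens, bonded to C5 and C6. C5 is the carbonyl carbon of the lactone: it bears an oxygen outside the ring by a double bond, and its two ring bonds go to C7 and O9. O9 links C5 to C6. The fluorine atoms are bonded to none of the four ring atoms.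

Two ring bonds break in this step, C7-C6 and O9-C5, and they stand opposite each other in the ring. The other two ring bonds stay in place and change their order: C7-C5 rises to a double bond, and C6-O9 rises to a double bond. No bond forms between atoms that were apart. The ring is gone, and two molecules stand in its place. One is ketene, `[CH2:7]=[C:5]=O`, where C5 bears double bonds to C7 and to its oxygen. The other is the ketone `[O:9]=[C:6](c1ccc(F)cc1)C(F)(F)F`, where C6 bears a double bond to O9, keeps its two substituents and is no longer a stereocentre.

Counted from the reactant at its lowest located minimum: electronic energies, gas phase, geometries from B3LYP-D3(BJ)/def2-SVP throughout.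

From B3LYP-D3(BJ)/def2-SVP to B3LYP-D3(BJ)/def2-TZVP this step's barrier goes from 52.3 kcal/mol to 49.8 kcal/mol: by -2.5 kcal/mol.

Its class, 161 steps computed alike, has a median of -2.7 kcal/mol for that change, with eight of ten from -3.6 kcal/mol to -2.3 kcal/mol: this step lies inside that span.

Add the class's median to a barrier at B3LYP-D3(BJ)/def2-SVP: in eight of ten or more of these steps the sum lay within 0.9 kcal/mol of the barrier at B3LYP-D3(BJ)/def2-TZVP; on a next step of the class allow for as much.

For this step too the sum came within the allowance: 49.6 kcal/mol, 0.2 kcal/mol from its barrier at B3LYP-D3(BJ)/def2-TZVP. On the same geometries the more reliable ωB97M-V/def2-TZVP gives this step a barrier of 58.9 kcal/mol.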